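`Brc1ccc([S@:1]([S:4][CH3:7])=[O:3])cc1>>[CH2:7]=[S:4].Brc1ccc([S:1][OH:3])cc1`

`c1ccc(C[S@:1]([S:4][CH3:7])=[O:3])cc1>>[CH2:7]=[S:4].c1ccc(C[S:1][OH:3])cc1`

As drawn, from left to right, either reaction is a syn elimination of a thiosulfinate over five centres, giving a thiocarbonyl compound and a sulfenic acid.

The single change between the two starting materials is the group on S1. The 4-bromophenyl member has a benzene ring bonded straight to S1 through a ring carbon, with bromine at the para position. The benzyl member has a methylene carbon bonded to S1, and that carbon carries an unsubstituted phenyl ring. The rest of the two molecules is the same. S1 bears O3 through a double bond and is also bonded to S4. S4 carries a methyl group, whose carbon is C7, and H7 is one of the three hydrogens on C7. In both members, the H7-C7 bond breaks and the H7-O3 bond forms. The S4-S1 bond breaks in the same step, and C7-S4 rises to a double bond. The changed group sits directly on S1, an atom that loses a bond; its own link to S1 stays intact, as does every bond inside it. C7 and S4 leave as the thiocarbonyl compound, with two hydrogens on C7. What stays behind in each member is a sulfenic acid: the group remains on S1, and O3, now carrying the former H7, is singly bonded to S1.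

Which barrier is the lower is said only for gaps over 1.0 kcal/mol; a barrier means, for both members, the height above the reactant at its lowest located minimum; the barriers are given in electronic energy, in the gas phase; both levels use one set of geometries, optimised at B3LYP-D3(BJ)/def2-SVP.

At B3LYP/def2-SVP the calculation gives 17.3 kcal/mol for the 4-bromophenyl member and 18.7 kcal/mol for the benzyl member: the two lie 1.4 kcal/mol apart, and the 4-bromophenyl member has the lower barrier.

For the 4-bromophenyl member the barrier at B3LYP-D3(BJ)/def2-SVP is 18.3 kcal/mol, for the benzyl member it is 18.9 kcal/mol; the gap, 0.6 kcal/mol, is too close to call.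

Set against B3LYP/def2-SVP, B3LYP-D3(BJ)/def2-SVP moves the 4-bromophenyl member's barrier by +1.0 kcal/mol and the benzyl member's by +0.2 kcal/mol; taken as the benzyl member's barrier less the 4-bromophenyl member's, the gap is +1.4 kcal/mol at B3LYP/def2-SVP and +0.6 kcal/mol at B3LYP-D3(BJ)/def2-SVP, a move of 0.8 kcal/mol.

Taking the counted pairs of the class together, 64 pairs of 51 reactions, the sizes of the moves have these medians: 0.9 kcal/mol for a barrier, 0.6 kcal/mol for a gap; for eight of ten gaps the move is 1.0 kcal/mol or less; where the gap is called at B3LYP/def2-SVP, in 27 pairs, the order holds at B3LYP-D3(BJ)/def2-SVP in 23, turns in none and is too close to call in 4; the count takes in this pair too.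

As for a further pair of this class, what the gap is at B3LYP/def2-SVP serves as the estimate at B3LYP-D3(BJ)/def2-SVP, and eight of ten stay within 1.0 kcal/mol of that; a barrier by itself moves by 0.9 kcal/mol in the median, more than a gap (0.6 kcal/mol) but less than twice as far; these numbers leave aside how near either level comes to the truth.

For this pair the gap's move is 0.8 kcal/mol: within the 1.0 kcal/mol that covers eight cases of ten; the 4-bromophenyl member has the lower barrier at B3LYP/def2-SVP; at B3LYP-D3(BJ)/def2-SVP the two are too close to call.

How often such an estimate holds was counted on some computed cases of the class; for further cases it may hold less often.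

Oxidised sulfur needs a larger basis than def2-SVP. B3LYP-D3(BJ)/def2-SVP puts the barriers too low: on the same geometries ωB97M-V/def2-TZVP gives 29.9 kcal/mol for the 4-bromophenyl member and 29.8 kcal/mol for the benzyl member.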